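The question: what separates the two sides of the step below, bond by bond and number by number? Read from the structures of `CC[N+:4](=[CH2:8])[O-:2].O=C(C(F)(F)F)[CH:6]=[CH2:5]>>CC[N:4]1[CH2:8][CH2:5][C@H:6](C(=O)C(F)(F)F)[O:2]1`, an ethyl group sits on N4, next to the reacting atoms C8 and O2, and a trifluoroacetyl group sits on the reacting atom C6. The step drawn here, read from left to right, is a 1,3-dipolar cycloaddition of a nitrone to an alkene. The left side holds two molecules. The nitrone `[CH2:8]=[N+:4]([O-:2])CC` carries a formal positive charge on N4 and a formal negative charge on O2, and its C8 is a methylene end, double-bonded to N4. The alkene `[CH2:5]=[CH:6]C(=O)C(F)(F)F` has a methylene end at C5, double-bonded to C6, and C6 holds one hydrogen and a ketone carbonyl that also bears the trifluoromethyl group. The right side holds one molecule, `CC[N:4]1[CH2:8][CH2:5][C@H:6](C(=O)C(F)(F)F)[O:2]1`, with no formal charge on N4 or O2. Two bonds are new there: C8-C5 forms between the two methylene ends, and O2-C6 forms between the oxygen of the nitrone and the carbon bearing the trifluoroacetyl group. The double bond C8-N4 drops to a single bond, and the double bond C5-C6 drops to a single bond. The product's saturated ring has five atoms, in the sequence N4, C8, C5, C6, O2. C6 is drawn there as a stereocentre of one configuration. Everything here is at B3LYP-D3(BJ)/def2-SVP in the gas phase, the geometries and harmonic frequencies too; the class is one in which two molecules become one; each reaction energy is the difference between the separate, relaxed molecules of the two sides: what the product side has, less what the reactant side has. For this step the calculation gives a reaction energy of -29.5 kcal/mol in electronic energy and of -25.5 kcal/mol with zero-point energy: its correction is +4.0 kcal/mol. Every vibration keeps some energy even at absolute zero, its zero-point energy; two molecules end as one, so free motion has turned into further vibrations, and the product side holds more zero-point energy. Over 22,029 computed steps of every class in which two molecules become one (up to 28 non-hydrogen atoms), the middle one of the corrections is +4.5 kcal/mol; four in five stay between +3.4 kcal/mol and +5.6 kcal/mol; for a step whose class is not counted, that gives: electronic reaction energy plus 4.5 kcal/mol, margin 1.1 kcal/mol. That count is mostly of cycloadditions, though, and a whole class of any kind can lie outside its margin. Set apart as this class, 494 counted steps show a median correction of +4.2 kcal/mol, with +3.6 kcal/mol to +4.7 kcal/mol for four in five; this step's own correction lies inside that range. The finer rule puts the reaction energy with zero-point energy of a further step of the class at its electronic reaction energy plus 4.2 kcal/mol, margin 0.6 kcal/mol, that range's farthest reach from its median; what the margin covers is the correction's spread, not the error of a reaction energy. Worked on this step, the rule by the count of molecules gives -25.0 kcal/mol; computed: -25.5 kcal/mol; 0.5 kcal/mol apart, inside the count's margin of 1.1 kcal/mol. The class's rule, worked likewise: -29.5 kcal/mol plus 4.2 kcal/mol gives -25.3 kcal/mol, 0.2 kcal/mol from the computed -25.5 kcal/mol, inside the class's margin of 0.6 kcal/mol; here the class's rule comes nearer.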